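Begin at the reactant end of the path, before any bond has started to change. You have one molecule in front of you, and the whole step, with labels on the reacting atoms, is `CO[B:8](OC)[CH2:3]/[CH:5]=[CH:1]/Oc1ccccc1>>CO[B:8](OC)[C@@H:1](Oc1ccccc1)[CH:5]=[CH2:3]`. The step drawn here, read from left to right, is a 1,3-borotropic shift of an allylboron compound.

Now take the left-hand structure apart, atom by atom. What is the boron atom bonded to? B8 carries two methoxy groups, each attached through its oxygen, and its third bond goes to C3, a methylene carbon. C3 is joined by a single bond to C5. C5 is joined by a double bond to C1, and each of these two alkene carbons carries one hydrogen. What sits on C1? A phenoxy group, attached through its oxygen. So you have a chain of three carbons, with boron on one end and the phenoxy oxygen on the other. B8 and C1 share no bond in this structure.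

Turn to the right-hand structure. Where has the boron atom gone? B8 now stands on C1, and it still has its two methoxy groups. C1 also keeps its phenoxy group and its hydrogen, and it is joined by a single bond to C5. C5 carries one hydrogen and is joined by a double bond to C3, which is now a terminal methylene end. Count the groups on C1 in this product: the boron atom, the phenoxy oxygen, a hydrogen and a vinyl group. That makes four different groups, and the structure as drawn has C1 as a stereocentre.

Which bonds change along the way? B8-C1 forms. B8-C3 breaks. C3-C5 rises to a double bond. C5-C1 drops to a single bond. So one bond forms, one breaks, and two change their order. The boron atom passes from one end of the chain to the other, from C3 to C1. The middle carbon, C5, bears only its hydrogen and stays bonded to both of its carbon neighbours. The methoxy groups on boron and the phenoxy group on C1 ride along unchanged.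

At the saddle point, how far have B8-C1 and B8-C3 come?

Energies are electronic, at B3LYP-D3(BJ)/def2-SVP in the gas phase, counted from the minimum at the reactant end of the path; how far a bond has come means the share made of its change in Wiberg bond order between the path's two ends. The step has a barrier of 42.2 kcal/mol and a reaction energy of +3.2 kcal/mol. The saddle point has B8-C1 at 1.86 Å (bond order 0.49) and B8-C3 at 1.91 Å (bond order 0.49). At the saddle point the two forming and breaking bonds have come 51% of their way on the mean; its class, 52 steps computed alike, has a median of 54%, with eight of ten from 51% to 58%: this step lies at the lower edge of that span, within a point of its end. These steps split at their median reaction energy, +5.4 kcal/mol: the less uphill half has its saddle points at a median of 53%, the other half at 54%: within a point of each other: in this class the two halves do not part; this step is of the less uphill half. Its class beside two others computed alike, in the order of their median reaction energies; each gives that median and the median of how far the bonds have come at the saddle points: 206 steps of the kind a loss of carbon dioxide from a dioxazolone to an isocyanate (the Lossen type): -46.1 kcal/mol, 45%; 111 steps of the kind a Chapman rearrangement: -18.7 kcal/mol, 46%; this step's own class, 52 steps: +5.4 kcal/mol, 54%. In this step's class the bonds have come within 4 points of the class's median in eight of ten or more of the steps: so much to allow for on a next step of the class.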